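`COC[C:9](c1ccc(Cl)cc1)=[O+:7][BH3-:4]`

The bonds to make and to break are H4-C9 and B4-H4 in the reaction as drawn: `COC[C:9](c1ccc(Cl)cc1)=[O+:7][BH3-:4]>>COC[C@@H:9](c1ccc(Cl)cc1)[O:7][BH2:4]`.

The step drawn here, read from left to right, is a hydride shift from boron to carbon in the Lewis adduct of a borane and a carbonyl compound.

What is the molecule on the left? O7 is bonded to B4 and, by a double bond, to C9, and it carries the formal plus charge. B4 carries three hydrogens, H4 among them, and the formal minus charge.

What sits at the carbon that receives the hydrogen? C9 bears two carbon groups: a methoxymethyl group, attached through its methylene carbon, and a benzene ring with a chlorine para to C9.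

What is the molecule on the right? It is an alkoxyborane with no formal charges. H4 passes from B4 to C9: H4-C9 is the new bond, and B4-H4 is gone. C9-O7 drops to a single bond.

What do the reacting atoms carry on this side? C9 bears four different groups, namely the former H4, O7, the methoxymethyl group and the chlorophenyl ring, and it is drawn with one defined configuration. O7 has two single bonds, to C9 and to B4. B4 carries two hydrogens.

Both levels are run on one set of geometries, from B3LYP-D3(BJ)/def2-SVP; electronic energies in the gas phase are used throughout; by reaction energy is meant the difference between the reactant and the product, each at its lowest located minimum.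

The reaction energy of this step is -35.9 kcal/mol at M06-2X/def2-TZVP, -33.9 kcal/mol at ωB97M-V/def2-TZVP; that is a shift of +2.0 kcal/mol.

Over 253 counted steps of this class, shifts run from +1.8 kcal/mol to +2.6 kcal/mol in eight cases of ten, with a median of +2.2 kcal/mol; among those counted, this step lies inside that span.

As to a further step of the class, the class's rule gives that step's reaction energy at ωB97M-V/def2-TZVP as the one at M06-2X/def2-TZVP plus 2.2 kcal/mol; 0.4 kcal/mol is the margin, that span's farthest reach from its median; the margin is on the shift between the two levels alone, not on how accurate either level is.

This step by the rule: -35.9 kcal/mol plus 2.2 kcal/mol comes to -33.7 kcal/mol; the calculation at ωB97M-V/def2-TZVP has -33.9 kcal/mol, 0.2 kcal/mol away, inside the margin.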